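Notes to self on the pyrone step. Reaction as drawn: `O=c1o[cH:4][cH:9][cH:6][cH:2]1.Cc1ccc([CH:8]=[CH2:5])cc1>>Cc1ccc([C@H:8]2[C@@H:2]3C(=O)O[C@@H:4]([CH:9]=[CH:6]3)[CH2:5]2)cc1`.

The first partner is a six-membered lactone ring. On it, C2 sits right next to the carbonyl carbon, C4 carries the ring oxygen, and C6 and C9 lie between those two. On the second partner, C8 bears the aryl ring with its methyl group, and C5 is the bare methylene end. The step drawn here, read from left to right, is a Diels-Alder reaction of a 2-pyrone with an alkene.

Two bonds form, C2-C8 and C4-C5, and no bond breaks. C2-C6, C9-C4 and C8-C5 each drop to a single bond, and C6-C9 rises to a double bond. In the drawn product three bridges link C2 and C4: the lactone unit, the pair C6 and C9, and the pair C8 and C5.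

From the structures alone the forecaster reasoned that a step with no bond to break would run in a single stage through one transition state. C4-C5 should lead, since it joins the unsubstituted end of the alkene to the ring. C2-C8 should form later, since it joins the aryl-bearing C8 to the carbon next to the carbonyl. The forecaster argued that the ring would have to lose its conjugation and that the alkene would bring only a weakly donating methyl group. The forecaster concluded that both would push the barrier up. The forecaster pictured a fairly product-like array of the reacting atoms, and it concluded that the transition state would be central.

Housekeeping: energies are given in electronic energy at B3LYP-D3(BJ)/def2-SVP in the gas phase, unless something else is named, and a barrier is counted from the complex of the two partners. For the bonds, bond orders are Wiberg bond orders in the IAO basis.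

Take C2-C8 and C4-C5 along the path. 1% into the stretch of the path in which the bonds change, the electronic energy at B3LYP-D3(BJ)/def2-SVP in the gas phase stands at 8.2 kcal/mol above the complex of the two partners; C2-C8 is 2.82 Å long (bond order 0.04), C4-C5 is 2.54 Å long (0.07).

Where on this stretch does the transition state sit? The transition state lies at 40% of the stretch of the path in which the bonds change. The blind forecast that the transition state would be central does not hold: the two forming bonds have made 39% of their change in bond order at the transition state, on average: by that measure (under 40% early, over 60% late) it is early; where it lies on the way, in per cent of the stretch, is another measure.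

How high is the climb? The calculation gives a 24.1 kcal/mol barrier in electronic energy above the complex of the two partners at ωB97M-V/def2-TZVP//B3LYP-D3(BJ)/def2-SVP in the gas phase. Beside it stands a 20.8 kcal/mol barrier in electronic energy above the complex of the two partners at B3LYP-D3(BJ)/def2-SVP in the gas phase. The blind forecast of 25.0 kcal/mol for the barrier in electronic energy above the complex of the two partners at B3LYP-D3(BJ)/def2-SVP in the gas phase came out 4.2 kcal/mol too high.

Do C2-C8 and C4-C5 change together, or one after the other? The blind forecast that C4-C5 would change before C2-C8 along the path holds: along the path C4-C5 changes before C2-C8. C4-C5 is half changed at 39% of the stretch of the path in which the bonds change; C2-C8 is half changed at 61% of that stretch. On the shape of the path, the blind forecast that the path would run in one stage holds: the path has a single stage.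

Back to C2-C8 and C4-C5 once more. 98% into the stretch of the path in which the bonds change, the electronic energy at B3LYP-D3(BJ)/def2-SVP in the gas phase stands at 7.8 kcal/mol below the complex of the two partners; C2-C8 is 1.78 Å long (bond order 0.83), C4-C5 is 1.55 Å long (0.96).

The point at 98% of that stretch is not the path's end: its energy stands 8.0 kcal/mol above the minimum at the product end of the path. The step carries a reaction energy of -15.8 kcal/mol in electronic energy between the minima at the two ends of the path at B3LYP-D3(BJ)/def2-SVP in the gas phase. This step's reaction energy is better taken from ωB97M-V/def2-TZVP, which on the same geometries gives -23.0 kcal/mol.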